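Let us start with the bonds, and read them off this drawing: `CC(C)(C)[C:4]1=[CH:6]C[CH:5]=[CH:3]1.FC[CH:2]=[O:8]>>CC(C)(C)[C:4]1=[CH:3][C@@H:5]2C[C@H:6]1[C@@H:2](CF)[O:8]2`. Two bonds have to be made here: C6-C2 forms and C5-O8 forms. Now look at what happens to the drawn double bonds. C2-O8 drops to a single bond. C6-C4 and C3-C5 drop to a single bond, and C4-C3 rises to a double bond.

What are the partners? The diene `CC(C)(C)[C:4]1=[CH:6]C[CH:5]=[CH:3]1` is a ring of five carbons. Its two ends are C6 and C5, joined through a methylene carbon, and the tert-butyl group stands on C4. C4 is bonded directly to C6, and C3 is bonded directly to C5, so the two ends of the diene are different atoms with different neighbours. The other partner, `FC[CH:2]=[O:8]`, has its carbonyl in C2 and O8, with a fluoromethyl group on C2.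

So where is the fork? The carbonyl can be turned round, and the second drawing is `CC(C)(C)[C:4]1=[CH:6]C[CH:5]=[CH:3]1.FC[CH:2]=[O:8]>>CC(C)(C)[C:4]1=[CH:3][C@@H:5]2C[C@H:6]1[O:8][C@H:2]2CF`. Here C5-C2 forms and C6-O8 forms. The name meta goes with the pairing you saw in the opening drawing, and the name para goes with this one. Each pairing then has an exo and an endo path, which make the same bonds and go by their names. That gives you four paths: exo meta, endo meta, exo para and endo para. On each of them, the reacting atoms form a ring of six atoms at the transition state.

Three questions are open. How far have the new bonds come on each path? How high is each barrier? And which of the two new bonds has come further?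

The bond orders are of Wiberg's kind, in the IAO basis, at B3LYP-D3(BJ)/def2-SVP.

Take exo meta, and ask how long the new bonds are at its saddle point. The calculation finds 1.90 Å for C6-C2 and 2.17 Å for C5-O8 at the transition state of the exo meta path. The two forming bonds have made 44% of their change in bond order on average, with a synchronicity of 0.72 at the transition state of the exo meta path.

Stay with the same pairing of atoms and turn to endo meta. The optimised structure has 1.97 Å for C6-C2 and 2.09 Å for C5-O8 at the transition state of the endo meta path. The two forming bonds have made 44% of their change in bond order on average, with a synchronicity of 0.78 at the transition state of the endo meta path.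

Now the para pairing, where the carbonyl carbon goes to C5. Exo para shows 1.93 Å for C5-C2 and 2.15 Å for C6-O8 at the transition state of the exo para path. The two forming bonds have made 44% of their change in bond order on average, with a synchronicity of 0.75 at the transition state of the exo para path.

For endo para, you read 1.93 Å for C5-C2 and 2.13 Å for C6-O8 at the transition state of the endo para path. The two forming bonds have made 44% of their change in bond order on average, with a synchronicity of 0.77 at the transition state of the endo para path.

Now the energies, and here what follows is electronic energy at ωB97M-V/def2-TZVP on geometries from B3LYP-D3(BJ)/def2-SVP in the gas phase, with each barrier counted from the separated molecules, wherever nothing else is named. How high is each barrier? In rising order of the barrier in electronic energy above the separated molecules at ωB97M-V/def2-TZVP//B3LYP-D3(BJ)/def2-SVP in the gas phase: the endo para path, 16.2 kcal/mol, and the exo meta path, 16.3 kcal/mol, and the endo meta path, 16.6 kcal/mol, about the same; the exo para path, 17.7 kcal/mol.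

Look closely at the two paths named at the head of that list. The barrier in electronic energy above the separated molecules at ωB97M-V/def2-TZVP//B3LYP-D3(BJ)/def2-SVP in the gas phase of the endo para path and that of the exo meta path lie 0.1 kcal/mol apart, which counts as about the same. The endo para path and the exo meta path lie too close to name a winner.

Where does endo meta stand? The barrier in electronic energy above the separated molecules at ωB97M-V/def2-TZVP//B3LYP-D3(BJ)/def2-SVP in the gas phase of the endo para path and that of the endo meta path lie 0.4 kcal/mol apart, which counts as about the same. And exo para? The barrier in electronic energy above the separated molecules at ωB97M-V/def2-TZVP//B3LYP-D3(BJ)/def2-SVP in the gas phase of the endo para path lies 1.5 kcal/mol below that of the exo para path. Across the set you have a range of 1.5 kcal/mol between the lowest and the highest value of the barrier in electronic energy above the separated molecules at ωB97M-V/def2-TZVP//B3LYP-D3(BJ)/def2-SVP in the gas phase in the series.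

What about the product side? In rising order of the reaction energy in electronic energy between the separate, relaxed molecules of the two sides at ωB97M-V/def2-TZVP//B3LYP-D3(BJ)/def2-SVP in the gas phase: the endo para path, -16.5 kcal/mol, and the exo meta path, -16.4 kcal/mol, and the exo para path, -16.1 kcal/mol, and the endo meta path, -15.9 kcal/mol, about the same.

Back to the saddle points, and to the question of which new bond has come further. On the meta side, at the transition state of the exo meta path, C6-C2 is further along than C5-O8, and at the transition state of the endo meta path, C6-C2 is further along than C5-O8. On the para side, at the transition state of the exo para path, C5-C2 is further along than C6-O8, and C5-C2 is further along than C6-O8 at the transition state of the endo para path.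

Where do these saddle points stand along the way from the partners to the products? The transition state is central in all four paths.

One more look at the barriers, now from the method that made the geometries. On the meta side you get a barrier on the exo meta path of 11.7 kcal/mol in electronic energy above the separated molecules at B3LYP-D3(BJ)/def2-SVP in the gas phase, beside a barrier on the endo meta path of 11.0 kcal/mol in electronic energy above the separated molecules at B3LYP-D3(BJ)/def2-SVP in the gas phase. On the para side you get a barrier on the exo para path of 12.8 kcal/mol in electronic energy above the separated molecules at B3LYP-D3(BJ)/def2-SVP in the gas phase, beside a barrier on the endo para path of 11.4 kcal/mol in electronic energy above the separated molecules at B3LYP-D3(BJ)/def2-SVP in the gas phase.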